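How far along its path does the saddle point of this step lie, and where does that stand among steps of its kind?

Let us begin at the reactant end of the path, before any bond has started to change, and take the whole step as drawn: `C[CH2:8][C@H:5](C(F)(F)F)[O:3][CH:1]=[O:2]>>C/[CH:8]=[CH:5]\C(F)(F)F.[O:3]=[CH:1][OH:2]`. The step drawn here, read from left to right, is an ester pyrolysis (syn elimination of an acid from a carboxylic or carbonic ester).

Go through the reactant atom by atom. The molecule `C[CH2:8][C@@H:5]([O:3][CH:1]=[O:2])C(F)(F)F` is a formate ester on a chain of four carbons. The ester oxygen O3 is joined on one side to C5 and on the other to the formyl carbon C1. C1 carries one hydrogen and a double bond to the carbonyl oxygen O2. C5 is a stereocentre as drawn, and it bears a trifluoromethyl group, one hydrogen, O3 and C8. C8 is a methylene carbon: it bears a methyl group, the hydrogen H8 and a second hydrogen. The carbon of the trifluoromethyl group and the carbon of the methyl group take no part in any bond that changes, but each stands directly on a reacting atom, the first on C5 and the second on C8.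

Now walk to the other end. The H8-C8 bond breaks and the new H8-O2 bond forms, which moves H8 from carbon to the carbonyl oxygen. The C5-O3 bond breaks as well, and this parts the formate unit from the carbon chain. The C8-C5 bond rises to a double bond. Inside the formate unit, the O3-C1 bond rises to a double bond and the C1-O2 bond drops to a single bond. That makes one bond that forms, two that break and three that change their order.

Two molecules stand at the product end. The alkene `C/[CH:8]=[CH:5]\C(F)(F)F` keeps the methyl group on C8 and the trifluoromethyl group on C5, and it is drawn with these two groups cis across the new double bond. The other product, `[O:3]=[CH:1][OH:2]`, is formic acid, with O3 now its carbonyl oxygen and O2 its hydroxyl oxygen carrying H8. Between the two ends lies the saddle point, where H8, O2, C1, O3, C5 and C8 form a ring of six atoms.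

How far a bond has come means the share that it has made of its change in Wiberg bond order between the path's two ends; energies are electronic, at B3LYP-D3(BJ)/def2-SVP, in the gas phase, counted from the minimum at the reactant end of the path. This step's barrier is 45.6 kcal/mol and its reaction energy +6.2 kcal/mol. The saddle point in numbers: H8-O2 1.30 Å (bond order 0.37), H8-C8 1.32 Å (bond order 0.44) and C5-O3 1.99 Å (bond order 0.36). At the saddle point the three forming and breaking bonds have come 53% of their way on the mean; its class, 208 steps computed alike, has a median of 53%, with eight of ten from 50% to 55%: this step lies inside that span. Cut in two at their median reaction energy, +8.8 kcal/mol, these steps stand so: the less uphill half has its saddle points at a median of 52%, the other half at 53%: within a point of each other: in this class the two halves do not part; this step is of the less uphill half. Its class beside two others computed alike, in the order of their median reaction energies; each gives that median and the median of how far the bonds have come at the saddle points: 259 steps of the kind a 1,3-dipolar cycloaddition of an azomethine ylide to an alkene: -43.0 kcal/mol, 27%; 32 steps of the kind a 1,3-dipolar cycloaddition of a nitrone to a thiocarbonyl group: -15.2 kcal/mol, 34%; this step's own class, 208 steps: +8.8 kcal/mol, 53%. Eight of ten or more of the steps of this step's class keep within 3 points of its median; allow for as much on a next step of the class.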